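Here is the step as drawn: `[H]/[N:1]=[C:9](\C)[CH:4]=[C:6]=C>>C=[C:6]1[NH:1][C:9](C)=[CH:4]1`. In the reactant, `[H]/[N:1]=[C:9](\C)[CH:4]=[C:6]=C`, N1 carries one hydrogen and a double bond to C9. C9 carries a methyl group and a single bond to C4. C4 carries one hydrogen and a double bond to C6, and C6 has a second double bond to a terminal methylene group. The molecule is an imine with an allene on its carbon: C4, C6 and the methylene make up the allene, and C6 is its central carbon. This step is a ring closure within that one molecule, with no second partner. The steps of its class are taken from two public data sets and computed anew: those in which the same pattern of bonds between the same elements forms, breaks and changes in order. The chain N1, C9, C4, C6 has the imine nitrogen at one end and the central allene carbon at the other, so a ring can close between those two atoms. N1-C6 forms. Three bonds already in place change in the same step: C4-C6 drops to a single bond, C9-C4 rises to a double bond, and C9-N1 drops to a single bond. No bond breaks as drawn. The hydrogen stays on N1, and the methyl group stays on C9. The reacting atoms N1, C9, C4 and C6 form a ring of four atoms at the transition state. What is new in the product, `C=[C:6]1[CH:4]=[C:9](C)[NH:1]1`, is a four-membered ring holding a carbon-carbon double bond, with N1 now bearing its hydrogen and two single bonds to carbon, and C6 bearing the methylene group outside the ring. Gas phase, electronic energies, barriers from the minimum at the reactant end of the path; the geometries come from B3LYP-D3(BJ)/def2-SVP. From B3LYP/def2-SVP to B3LYP-D3(BJ)/def2-SVP this step's barrier goes from 33.8 kcal/mol to 33.6 kcal/mol: by -0.2 kcal/mol. The class's own record, 261 steps computed alike: a median move of -0.1 kcal/mol, eight of ten from -0.7 kcal/mol to +0.4 kcal/mol: this step lies inside that span. Between B3LYP/def2-SVP and B3LYP-D3(BJ)/def2-SVP the class's median move is small, -0.1 kcal/mol: on a next step of this class computed alike it is the allowance that counts: 0.6 kcal/mol around the barrier at B3LYP/def2-SVP with the median added, as in eight of ten or more of these steps. For this step too the sum came within the allowance: 33.7 kcal/mol, 0.1 kcal/mol from its barrier at B3LYP-D3(BJ)/def2-SVP; without the median added the miss is 0.2 kcal/mol; this step is itself among the 261 steps counted.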